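Let us start at the board with what the forecaster had in front of it: the structures, the bonds that change, the level and the medium. It had no number from the calculation, so it saw no energy, no length and no bond order. Here is the step as drawn: `Fc1cc(F)cc(/[CH:8]=[S+:1]/[O-:2])c1.FC(F)(F)[C:4]#[CH:7]>>Fc1cc(F)cc([C@H:8]2[S:1][O:2][CH:7]=[C:4]2C(F)(F)F)c1`.

The step drawn here, read from left to right, is a 1,3-dipolar cycloaddition of a sulfine (a thiocarbonyl oxide) to an alkyne.

Partner A is `[O-:2]/[S+:1]=[CH:8]/c1cc(F)cc(F)c1`, which bears S1, O2 and C8, and partner B is `[CH:7]#[C:4]C(F)(F)F`, which bears C4 and C7.

We read the drawing together. In partner A, C8 carries the difluorophenyl ring and a hydrogen and is double-bonded to S1, and S1 in turn carries O2, with a formal plus on sulfur and a formal minus on oxygen. In partner B, C4 bears the trifluoromethyl group and is triple-bonded to C7, which carries a hydrogen. Two bonds form, C8-C4 and O2-C7. The product ring has five atoms: C8, S1, O2, C7 and C4. C8-S1 drops to a single bond, and C4-C7 goes from triple to double as drawn.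

Now the forecaster's line of thought. The forecaster reasoned that the trifluoromethyl group pulled electron density out of the alkyne and that this made the alkyne a good acceptor. It thought of C8 as the nucleophilic terminus of the dipole, which is probably a mistake, since in a sulfine that end is usually taken to be the oxygen. On that premise, the forecaster expected oxygen to be the less reactive end. It expected C8-C4 to be the shorter of the two forming bonds at the transition state, and it expected O2-C7 to be the longer one. For the energy, the forecaster reasoned that alkynes are poorer dipolarophiles than alkenes because the linear geometry must bend. It expected that bending to show up in the electronic barrier, and it expected the loss of translational and rotational entropy to add to the free energy. Both forming bonds should still be stretched beyond their final lengths at the saddle point, and the alkyne should be only partly bent, so the forecaster judged the transition state to be central.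

We turn to the calculation and begin with the geometry. The optimised structure has C8-C4 measuring 2.33 Å at the transition state. On this carbon-carbon distance, the forecast of 2.15 Å for C8-C4 is 0.18 Å shorter than the calculated value. On the oxygen side we read O2-C7 measuring 2.03 Å. The forecast of 2.45 Å for O2-C7 is 0.42 Å longer than the calculated value. The guess that C8-C4 would be the shorter of the two forming bonds does not hold: it is the longer one. For scale, the finished ring has C8-C4 measuring 1.52 Å at the product end of the path and O2-C7 measuring 1.34 Å.

How far has each bond come? For that question we go to bond orders, and the bond orders are of Wiberg's kind, in the IAO basis and the charges are IAO charges, at B3LYP-D3(BJ)/def2-SVP. The two new contacts show C8-C4 with a bond order of 0.27 at the transition state and O2-C7 with a bond order of 0.35. Among the bonds already present in the partners we write up C8-S1 with a bond order of 1.33, C4-C7 with a bond order of 2.47 and O2-S1 with a bond order of 1.15. In terms of progress, C8-C4 has covered 27% of the way to its product bond order, and O2-C7 has covered 30% of the way to its product bond order. On average the two forming bonds stand at 28% of their change in bond order. The blind forecast that the transition state would be central does not hold: the saddle point is early. As for the course of the bonds along the path, along the path the bonds change in one stage.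

That leaves the energies, and we fix the convention on the board. Unless something else is named, an energy here is a free energy (low modes after Grimme, 1 atm) at ωB97M-V/def2-TZVP on geometries from B3LYP-D3(BJ)/def2-SVP in the gas phase, and a barrier is counted from the separated molecules. We can split the electronic climb into what the partners pay in shape and what they get back from each other. In the calculation, the 8.9 kcal/mol of electronic energy to distort partner A, the 10.1 kcal/mol of electronic energy to distort partner B and the electronic interaction energy of -14.2 kcal/mol between them add up to the barrier of 4.8 kcal/mol in electronic energy above the separated molecules at B3LYP-D3(BJ)/def2-SVP in the gas phase. The whole step comes with a -41.6 kcal/mol reaction energy in free energy (low modes after Grimme, 1 atm) between the separate, relaxed molecules of the two sides at ωB97M-V/def2-TZVP//B3LYP-D3(BJ)/def2-SVP in the gas phase.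

Now the free-energy barrier itself. In the calculation, keeping the structures of the saddle point and of the minima on both sides as B3LYP-D3(BJ)/def2-SVP gave them, the barrier in free energy (low modes after Grimme, 1 atm) above the separated molecules in the gas phase is 19.6 kcal/mol at B3LYP-D3(BJ)/def2-SVP, 28.2 kcal/mol at B3LYP/6-31G(d), 30.7 kcal/mol at M06-2X/def2-TZVP, 32.9 kcal/mol at ωB97X-D/def2-TZVP and 29.8 kcal/mol at ωB97M-V/def2-TZVP. The blind forecast of 28.0 kcal/mol for the barrier in free energy (low modes after Grimme, 1 atm) above the separated molecules at ωB97M-V/def2-TZVP//B3LYP-D3(BJ)/def2-SVP in the gas phase lies 1.8 kcal/mol under the calculated value and counts as a hit.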